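Begin with what is drawn, and trust nothing else for now: `[C@@H]1([C@@H](O)[C@H](n2c3c(nc2)c(ncn3)N)O[C@@H]1C#C/[CH:9]=[CH:5]\C(=O)OCC)O.[CH:4]1[CH:3]=[CH:8]C[CH:6]=1>>[CH:4]1=[CH:3][C@@H:8]2[C@H:5]([C@@H:9](C#C[C@H]3O[C@H]([C@H](O)[C@@H]3O)n3cnc4c(N)ncnc43)[C@H:6]1C2)C(OCC)=O`. The substrate bears an ethyl ester on C5 and an alkyne on C9. The alkyne ends in a five-membered ring holding one oxygen, and that ring carries two hydroxyl groups and a fused bicyclic base. The cyclopentadiene is a ring of five carbons. Its double bonds are C6-C4 and C3-C8, and its saturated carbon joins C6 to C8. Read across the arrow. On the right, C9-C6 and C5-C8 are new bonds. C5-C9, C6-C4 and C3-C8 each drop to a single bond, and C4-C3 rises to a double bond.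

This is a Diels-Alder reaction.

The drawing leaves open what a sceptic has to know: how high the barrier is, and how long C9-C6 and C5-C8 are at the saddle point.

The forecaster was given the drawings, the changing bonds, the method and the questions, and no number. The forecaster reasoned that the ester group should activate the alkene by lowering its acceptor orbital. It thought the alkynyl group would add further conjugation and a modest inductive pull. It expected the cis arrangement to cost a little activation. The forecaster judged that the two pi substituents should make up for this. It assumed that the nucleoside portion would be too remote to do more than lower the energy slightly through a small contact with the diene. The forecaster guessed one figure for the barrier from these terms.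

The forecaster reasoned that the largest acceptor coefficient should lie on C9, the carbon beta to the ester. It expected C9-C6 to be the shorter of the forming bonds at the transition state. The forecaster argued that the alkynyl group on C9 should offset part of this polarisation. It expected a moderate gap between the two lengths for that reason.

Those are expectations; what was found?

Both geometries and energies were obtained with a neural network potential, OrbMol v2. The potential aims to copy ωB97M-V/def2-TZVPD. Geometries and energies both carry a correction from a small network trained on like steps at the potential's target DFT level. Values are gas-phase electronic energy, measured from the separate molecules.

How high, then, is the barrier? The step has a 13.0 kcal/mol barrier. The blind guess of 13.0 kcal/mol for the barrier turned out right to the printed digit. The path was followed from one starting conformer.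

And how do the two sides of the arrow compare? The computation gives a reaction energy that comes to -28.0 kcal/mol, between the separated, relaxed molecules of the two sides.

What lengths do the new bonds have on the right of the arrow? The computation returns C9-C6 of length 1.57 Å in the path's last minimum and a C5-C8 distance of 1.56 Å at the product end of the path.

Bond orders come next. GFN2-xTB yielded charges and Wiberg bond orders. How far has each bond changed at the transition state? The structure there has C9-C6 with a bond order of 0.32 at the saddle point and C5-C8 with a bond order of 0.32. The alkene of the substrate appears as C5-C9 with a bond order of 1.41. The cyclopentadiene has C6-C4 with a bond order of 1.46, C4-C3 with a bond order of 1.41 and C3-C8 with a bond order of 1.45.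

One question remains: what separates the reacting carbons at the saddle point? On the side of C9, the optimised structure shows C9-C6 of length 2.21 Å at the saddle point. The forecast of 2.15 Å for C9-C6 came out 0.06 Å too short. On the side of C5, it has C5-C8 of length 2.20 Å in the transition state. The forecast of 2.32 Å for C5-C8 proved 0.12 Å too long. The carbonyl group on the alkene lies away from the diene (exo), and the other approach is not told here.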